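`c1ccc([CH:8]=[N+:1]=[N-:6])cc1.FC(F)(F)OC[C:9]#[CH:4]`

Five atoms make up the ring in which the bonds of this step change: C8, N1, N6, C4 and C9, as the labels mark them in `c1ccc([CH:8]=[N+:1]=[N-:6])cc1.FC(F)(F)OC[C:9]#[CH:4]>>FC(F)(F)OC[C:9]1=[CH:4][N:6]=[N:1][C@@H:8]1c1ccccc1`. The step drawn here, read from left to right, is a 1,3-dipolar cycloaddition of a diazo compound to an alkyne.

On the left stand two separate molecules. In `c1ccc([CH:8]=[N+:1]=[N-:6])cc1` the chain C8, N1, N6 is the diazo group; C8 carries one hydrogen and the phenyl ring, N1 bears the formal positive charge, and N6, at the open end of the chain, bears the formal negative charge. In `FC(F)(F)OC[C:9]#[CH:4]` C4 is the terminal carbon of the triple bond and keeps its hydrogen, while C9 carries the methylene group that leads on to the trifluoromethoxy group. On the right stands one molecule, `FC(F)(F)OC[C:9]1=[CH:4][N:6]=[N:1][C@@H:8]1c1ccccc1`, with the formal charges gone from both nitrogens. Walking round its ring from C9, one meets C4, N6, N1 and C8, and then C9 again.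

Two bonds have to form to close that ring: C8-C9 joins the carbon of the diazo group to the inner carbon of the triple bond, and N6-C4 joins the outer nitrogen to the terminal carbon. C8-N1, drawn double on the left, drops to a single bond. C9-C4 is drawn triple on the left and double in the ring. N6-N1 is drawn double on both sides. On the right C8 holds four different substituents: N1, C9, the hydrogen and the phenyl ring.

Following the path takes two conventions. Unless the sentence names something else, read every energy as electronic energy at B3LYP-D3(BJ)/def2-SVP in the gas phase and every barrier as measured from the complex of the two partners. Likewise, by bond order is meant the Wiberg bond order in the IAO basis, by charge the IAO charge. The path runs in one stage.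

The two distances to read along it are C8-C9 and N6-C4. 3% of the way along the stretch of the path in which the bonds change, the electronic energy at B3LYP-D3(BJ)/def2-SVP in the gas phase lies 8.7 kcal/mol above the complex of the two partners; C8-C9 measures 2.61 Å (bond order 0.06), N6-C4 measures 2.57 Å (0.06).

How high is the barrier on this path? The calculation finds a barrier of 16.3 kcal/mol above the complex of the two partners, in electronic energy at B3LYP-D3(BJ)/def2-SVP in the gas phase. Beside it stands a barrier of 18.7 kcal/mol above the complex of the two partners, in electronic energy at ωB97M-V/def2-TZVP//B3LYP-D3(BJ)/def2-SVP in the gas phase. Where does the transition state lie? The transition state lies at 33% of the stretch of the path in which the bonds change. And how far have the two forming bonds changed at that place? At the transition state the two forming bonds stand, on average, at 27% of their change in bond order; under 40% counts as early and over 60% as late, so it is early; the per cent of the stretch measures something else, the place on the way.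

Toward the close of the stretch, the pairs to look at are again C8 with C9 and N6 with C4. 98% of the way along the stretch of the path in which the bonds change, the electronic energy at B3LYP-D3(BJ)/def2-SVP in the gas phase lies 37.1 kcal/mol below the complex of the two partners; C8-C9 measures 1.55 Å (bond order 0.96), N6-C4 measures 1.56 Å (1.00). From the point at 98% of that stretch the energy has 7.4 kcal/mol yet to fall to the minimum at the product end of the path. The calculation gives a reaction energy of -44.5 kcal/mol between the minima at the two ends of the path, in electronic energy at B3LYP-D3(BJ)/def2-SVP in the gas phase.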